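`C/[N+:7]([CH2-:2])=[CH:8]\C#N.C1CC1[C:3]#[CH:5]>>C[N:7]1[CH2:2][CH:5]=[C:3](C2CC2)[C@@H:8]1C#N`

`C/[N+:7]([CH2-:2])=[CH:8]\C#N.FC(F)(F)[C:3]#[CH:5]>>C[N:7]1[CH2:2][CH:5]=[C:3](C(F)(F)F)[C@@H:8]1C#N`

Taken from left to right as drawn, the one reaction is a 1,3-dipolar cycloaddition of an azomethine ylide to an alkyne and so is the other.

The single change between the two structures is the group on C3: a cyclopropyl group in the cyclopropyl member, a trifluoromethyl group in the trifluoromethyl member. The left-hand side of each reaction holds two molecules. One is the same azomethine ylide in both members, with a formal negative charge on C2, a formal positive charge on N7 and a cyano group on C8. The other is an alkyne whose triple bond joins C3 to C5, with a hydrogen on C5. The right-hand side of each reaction is one neutral molecule with a five-membered ring. Its ring atoms, in sequence, are N7, C2, C5, C3 and C8. In both members two bonds form, C8-C3 and C2-C5, and these close the ring. C3-C5 is a triple bond on the left-hand side and a double bond on the right-hand side. The carbon-nitrogen double bond of the ylide is a single bond in the ring, and the two formal charges are gone. The changed group sits directly on an atom whose bonds change, on both sides: on the left-hand side on C3 of the triple bond, on the right-hand side on C3 of the ring, which is bonded to C5 by the double bond and to C8 by the new bond.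

The four reaction energies are electronic energies, computed at B3LYP-D3(BJ)/def2-SVP; which member has the lower, that is the more negative, reaction energy is said only for differences above 1.0 kcal/mol; structures are not part of the comparison: reactants and products are the gas-phase ones in both media; one definition serves both members: right-hand side less left-hand side, taken between the separate, relaxed molecules of the two sides.

Taken in the gas phase, the reaction energy is -73.1 kcal/mol in the cyclopropyl member's case and -79.6 kcal/mol in the trifluoromethyl member's, so that the trifluoromethyl member lies 6.5 kcal/mol lower.

In a conductor-like polarizable continuum model of toluene, -69.9 kcal/mol is computed as the reaction energy of the cyclopropyl member, -77.1 kcal/mol as that of the trifluoromethyl member; the trifluoromethyl member's reaction energy is the lower of the two, by 7.2 kcal/mol.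

On paper, the trifluoromethyl member's reaction forwards and the cyclopropyl member's backwards add up to an exchange, whose energy is the trifluoromethyl member's reaction energy less the cyclopropyl member's.

The shifts from the gas phase to the conductor-like model of toluene are +3.2 kcal/mol (the cyclopropyl member) and +2.5 kcal/mol (the trifluoromethyl member); the difference between the two changes by 0.7 kcal/mol, from -6.5 kcal/mol to -7.2 kcal/mol.

Within the class (545 counted pairs from 374 reactions), the median sizes are 2.3 kcal/mol for the shift of a reaction energy and 0.4 kcal/mol for the change of a difference; in eight pairs out of ten the change stays at 0.8 kcal/mol or less; ranking is possible in the gas phase for 468 pairs: in the conductor-like model of toluene the ranking comes out the same in 462, opposite in none, too close to call in 6; that count includes this pair.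

Looking ahead to the next pair of this class, take the difference as it stands in the gas phase and use that value in the conductor-like model of toluene: eight pairs out of ten stay within 0.8 kcal/mol; in 462 of the 468 ranked pairs the lower member stays the same; for a single reaction energy the median shift is 2.3 kcal/mol, two times the difference's 0.4 kcal/mol or more; the 0.8 kcal/mol reflects how the differences scatter, not how accurate the continuum model is.

In this pair the difference changes by 0.7 kcal/mol, within the rule's 0.8 kcal/mol; in the gas phase as in the conductor-like model of toluene, the lower reaction energy belongs to the trifluoromethyl member.

How often such an estimate holds was counted on some computed cases of the class; for further cases it may hold less often.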